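`COC(OC)[C:5]1=[CH:4][C@@H:1]([B:8]2OCCO2)[CH:9]=[CH:7]1`

Two groups sit on a five-membered carbon ring: a boryl group, its boron bound in a ring with two oxygen atoms, and a dimethoxymethyl group. The boron, B8, stands on C1, which also carries a hydrogen. C1 has C4 and C9 as neighbours, and each of these carries one hydrogen. C4 is double-bonded to C5 and C9 to C7, while C5 and C7 are joined by a single bond. The dimethoxymethyl group stands on C5. As drawn, the reaction is `COC(OC)[C:5]1=[CH:4][C@@H:1]([B:8]2OCCO2)[CH:9]=[CH:7]1>>COC(OC)[C:5]1=[CH:7][C@H:9]([B:8]2OCCO2)[CH:1]=[CH:4]1`.

Which bonds must change? B8-C1 breaks and B8-C9 forms in the same step. C1-C4 rises to a double bond, and so does C7-C5, while C9-C7 and C5-C4 each drop to a single bond. As drawn, from left to right, this step is a [1,5]-sigmatropic shift of a boryl group around a cyclopentadiene ring. The two sides of this step are mirror images of one molecule, which a drawing without stereo marks does not show: the step is degenerate.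

The saddle point and the minima on both sides were optimised at B3LYP-D3(BJ)/def2-SVP, and each other level named below is a single point on those geometries. Two things remain open. How high is the barrier at the geometry's own level, and how far does the number differ from level to level?

The first question comes first. Here the level is B3LYP-D3(BJ)/def2-SVP in the gas phase, energies are told in electronic energy and a barrier is measured from the reactant at its lowest located minimum, save where something else is named. The calculation gives a barrier of 12.8 kcal/mol above the reactant at its lowest located minimum, in electronic energy at B3LYP-D3(BJ)/def2-SVP in the gas phase. Between the two ends of the step stands a 0.6 kcal/mol reaction energy between the reactant and the product, each at its lowest located minimum, in electronic energy at B3LYP-D3(BJ)/def2-SVP in the gas phase.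

What comes out when the basis set alone is changed? This single point yields a barrier of 13.5 kcal/mol above the reactant at its lowest located minimum, in electronic energy at B3LYP-D3(BJ)/6-31G(d)//B3LYP-D3(BJ)/def2-SVP in the gas phase. Beside it stands a 0.6 kcal/mol reaction energy between the reactant and the product, each at its lowest located minimum, in electronic energy at B3LYP-D3(BJ)/6-31G(d)//B3LYP-D3(BJ)/def2-SVP in the gas phase. With B3LYP-D3(BJ)/def2-SVP as the reference, B3LYP-D3(BJ)/6-31G(d)//B3LYP-D3(BJ)/def2-SVP moves the barrier, counted from the reactant at its lowest located minimum, by no more than 0.7 kcal/mol, in electronic energy in the gas phase: the two values count as about the same.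

What does another functional give on that same basis set? The second single point yields a barrier of 11.0 kcal/mol above the reactant at its lowest located minimum, in electronic energy at M06-2X/6-31G(d)//B3LYP-D3(BJ)/def2-SVP in the gas phase. Its companion is a 0.6 kcal/mol reaction energy between the reactant and the product, each at its lowest located minimum, in electronic energy at M06-2X/6-31G(d)//B3LYP-D3(BJ)/def2-SVP in the gas phase. With B3LYP-D3(BJ)/def2-SVP as the reference, M06-2X/6-31G(d)//B3LYP-D3(BJ)/def2-SVP gives a barrier, counted from the reactant at its lowest located minimum, that is 1.8 kcal/mol lower, in electronic energy in the gas phase.

And a third functional, back on the basis set of the geometry? Here the calculation arrives at a barrier of 12.3 kcal/mol above the reactant at its lowest located minimum, in electronic energy at ωB97X-D/def2-SVP//B3LYP-D3(BJ)/def2-SVP in the gas phase. With it comes a 0.6 kcal/mol reaction energy between the reactant and the product, each at its lowest located minimum, in electronic energy at ωB97X-D/def2-SVP//B3LYP-D3(BJ)/def2-SVP in the gas phase. With B3LYP-D3(BJ)/def2-SVP as the reference, ωB97X-D/def2-SVP//B3LYP-D3(BJ)/def2-SVP moves the barrier, counted from the reactant at its lowest located minimum, by no more than 0.5 kcal/mol, in electronic energy in the gas phase: the two values count as about the same.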